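The case under discussion is the step `c1c(ccc(/C=C/S([C@@H:9](c2ccccc2)C)(=O)=O)c1)C(=O)O.c1c2c(ccc1)C(=O)[N:7](C2=O)[O:8]>>c1cc([C:9](S(=O)(/C=C/c2ccc(cc2)C(O)=O)=O)C)ccc1.C1([N:7]([OH:8])C(c2c1cccc2)=O)=O`. The forecaster thought first of an electrophilic oxygen-centred radical abstracting the benzylic hydrogen H9 from C9. The forecaster was shown the drawings, the changing bonds, the method and the questions, and no number. In kind, the step is a hydrogen atom transfer to the phthalimide N-oxyl radical. As drawn, C9-H9 breaks and H9-O8 forms, and C9 carries a methyl group, a phenyl ring and a sulfonyl group.

The forecaster reasoned that the resulting carbon radical would be tertiary and delocalised into the ring. It judged that the new oxygen-hydrogen bond would be about as strong as a weakened benzylic carbon-hydrogen bond. The step should therefore be close to neutral. A nearly neutral step was expected to have a nearly symmetric transition state, with H9 placed about equally between C9 and O8. The forecaster argued that a carbon-hydrogen bond is intrinsically longer than an oxygen-hydrogen bond. C9-H9 should therefore remain the longer of the two distances.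

The forecaster judged the main kinetic penalty to be polar. An electrophilic oxyl radical should prefer a hydridic, electron-rich hydrogen. The forecaster reasoned that the sulfonyl group would leave C9 electron-poor and reduce the stabilisation from charge transfer. It also thought that the phenyl ring would have to align with the breaking bond to give its benzylic help. These factors should put the barrier above that of a simple benzylic substrate. Loss of the carbon-hydrogen stretching zero-point energy should take a little off, while tightening of the two partners should add somewhat to the free energy.

Now the calculation. Counting starts at the two partners' complex, in gas-phase free energy (298 K and 1 atm, low modes after Grimme). Energies and geometries were produced by the neural network potential OrbMol v2. The potential mimics ωB97M-V with def2-TZVPD. A small network taught on like steps at the potential's target DFT level corrected each electronic energy. For this step the calculation arrives at a 20.5 kcal/mol barrier. The blind forecast of 17.0 kcal/mol for the barrier lies 3.5 kcal/mol under the calculated value. Just one starting arrangement and conformer of the partners was followed.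

Bond lengths come next. The nitrogen-oxygen bond of the radical shows N7-O8 measuring 1.25 Å at the reactant end, an N7-O8 distance of 1.31 Å at the transition state and an N7-O8 distance of 1.37 Å at the end of the path. On the carbon side the structures show a C9-H9 distance of 1.09 Å at the reactant end and a C9-H9 distance of 1.32 Å at the transition state. The forecast of 1.31 Å for C9-H9 is 0.01 Å shorter than the calculated value. The oxygen side has an H9-O8 length of 0.97 Å at the product end of the path and an H9-O8 distance of 1.24 Å in the transition state. The guess of 1.21 Å for H9-O8 is 0.03 Å shorter than the calculated value. Thermal terms were taken from the potential without the correction.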